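Take a look at the reaction in front of you: `C=CC[N+:6](=[CH2:1])[O-:2].C[C:3](C(F)(F)F)=[CH2:5]>>C=CC[N:6]1[CH2:1][CH2:5][C@@:3](C)(C(F)(F)F)[O:2]1`. On the nitrogen N6 you see an allyl group, the oxygen O2 and the methylene end C1; on the alkene, C3 carries a methyl group and a trifluoromethyl group, and C5 is a methylene end. The step drawn here, read from left to right, is a 1,3-dipolar cycloaddition of a nitrone to an alkene.

What is each molecule? On the left you have the nitrone `C=CC[N+:6](=[CH2:1])[O-:2]`, with a formal plus charge on N6 and a formal minus charge on O2, and the alkene `C=C(C)C(F)(F)F`, which has no formal charge. On the right you have one molecule, `C=CCN1CC[C@@](C)(C(F)(F)F)O1`, with no formal charge on any atom.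

What is new on the product side? Two bonds: C1-C5 forms, and O2-C3 forms. And what is gone? Two double bonds: C1-N6 drops to a single bond, and C5-C3 drops to a single bond as well. A five-membered ring closes through N6, C1, C5, C3 and O2, which gives you one nitrogen, one oxygen and three carbons in the ring. What sits at its corners? C1 and C5 stand as two neighbouring methylene groups. C3 holds O2, C5, the methyl group and the trifluoromethyl group, and you find it drawn with one defined configuration.

One set of geometries, optimised at B3LYP-D3(BJ)/def2-SVP, serves both levels; the energies are electronic, in the gas phase; reaction energies are differences between the separate, relaxed molecules of the two sides. This step's reaction energy is -34.9 kcal/mol at B3LYP-D3(BJ)/def2-SVP and -38.0 kcal/mol at ωB97M-V/def2-TZVP: a shift of -3.1 kcal/mol. For this class (482 counted steps), the same change of level shifts the reaction energy by -3.8 kcal/mol in the median, by -6.0 kcal/mol to -2.4 kcal/mol in eight of ten; among those counted, this step lies inside that span. For a further step of this class, take 3.8 kcal/mol off the value at B3LYP-D3(BJ)/def2-SVP, and the result estimates its reaction energy at ωB97M-V/def2-TZVP; the margin is 2.2 kcal/mol (how far the span above reaches from its median); such a margin covers the move from one level to the other and says nothing of the error left at the second. On this step: -34.9 kcal/mol less 3.8 kcal/mol gives -38.7 kcal/mol; the calculation at ωB97M-V/def2-TZVP has -38.0 kcal/mol, a gap of 0.7 kcal/mol, inside the margin.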